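Bonds to make and break, from the labels in `C[N+:7](C)([O-:8])[CH2:3]/[CH:1]=[CH:9]/c1ccccc1>>C[N:7](C)[O:8][C@H:9](c1ccccc1)[CH:1]=[CH2:3]`: C9-O8 forms, C3-N7 breaks. As drawn, from left to right, this step is a [2,3]-Meisenheimer rearrangement of an allylic amine oxide. Left side: an amine oxide, with a formal plus charge on N7 and a formal minus charge on O8. N7 has four bonds, to two methyl groups, to O8 and to the methylene carbon C3. From C3 the allylic chain runs to C1, and C1 is double-bonded to C9, drawn trans, with a phenyl group on C9. Counting along the reactant, O8, N7, C3, C1 and C9 make an open chain of five atoms, and the new bond joins its two ends. Right side: a neutral hydroxylamine ether with no formal charges. N7 now has three bonds, to the two methyl groups and to O8, and O8 is bonded to C9. C9 carries four different groups: O8, the phenyl group, C1 and one hydrogen. That makes it a stereocentre, and the drawing gives one configuration. In the drawing, C1-C3 rises to a double bond and C9-C1 drops to a single bond. C3 is the methylene end of a terminal vinyl group on C9. By reaction energy is meant the difference between the reactant and the product, each at its lowest located minimum; the two levels differ in how the energy is computed, not in the structures: the geometries are those of B3LYP-D3(BJ)/def2-SVP; all energies are electronic energies in the gas phase. This step's reaction energy is -12.2 kcal/mol at B3LYP-D3(BJ)/def2-SVP and -7.6 kcal/mol at B3LYP-D3(BJ)/def2-TZVP: the reaction energy shifts by +4.6 kcal/mol. For this class (91 counted steps), the shift has a median of +3.5 kcal/mol, eight of ten from +2.6 kcal/mol to +4.5 kcal/mol; this step is among those counted and lies over that span. On a further step of the class, add 3.5 kcal/mol to its reaction energy at B3LYP-D3(BJ)/def2-SVP to estimate the one at B3LYP-D3(BJ)/def2-TZVP, usually to within 1.0 kcal/mol (how far that span reaches from its median); the margin is on the shift between the two levels alone, not on how accurate either level is. Worked on this step, -12.2 kcal/mol plus 3.5 kcal/mol makes -8.7 kcal/mol; the calculation at B3LYP-D3(BJ)/def2-TZVP has -7.6 kcal/mol, 1.1 kcal/mol away, outside the margin; if the 3.5 kcal/mol is left out, the gap comes to 4.6 kcal/mol.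

How often such an estimate holds was counted on some computed cases of the class; for further cases it may hold less often.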